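Let us start from what is drawn. In `CCC/[CH:1]=[CH:5]\[CH2:3][O:6][CH:8]=[CH2:7]` the oxygen O6 links a vinyl group, C8 and C7, to an allylic methylene, C3. Next to C3 stands the alkene of C5 and C1, drawn cis, and C1 carries a propyl chain. Nothing but hydrogen sits on C7, C8, C3 and C5. In `CCC[C@@H:1]([CH2:7][CH:8]=[O:6])[CH:5]=[CH2:3]` the propyl-bearing C1 has become a stereocentre. It is joined to C7, and O6 belongs to an aldehyde.

We can read the bond changes off the two drawings. C7-C1 forms and O6-C3 breaks. C8-O6 rises to a double bond, and so does C3-C5. C7-C8 drops to a single bond, and C5-C1 drops to a single bond too. The reacting atoms make a ring of six atoms at the transition state, and the shape treated here is the boat.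

What would one say before any number? The forecaster reasoned that the new carbonyl group should pay for the bonds given up. It thought that the terminal alkene of the product would be somewhat less stabilised than the internal cis alkene of the reactant. It still expected a clear release of energy. For the barrier, the forecaster argued that the carbon-oxygen bond would have to be largely broken while the new carbon-carbon bond would be only partly made. It reasoned that no polar substituent would help and that the propyl group should add scarcely any acceleration. The forecaster assumed that a boat would cost more than a chair.

Now we need a convention: what follows is electronic energy at ωB97M-V/def2-TZVP on geometries from B3LYP-D3(BJ)/def2-SVP in the gas phase wherever nothing else is named, with each barrier counted from the reactant at its lowest located minimum. For this saddle point we write on the board a barrier of 39.3 kcal/mol in electronic energy above the reactant at its lowest located minimum at ωB97M-V/def2-TZVP//B3LYP-D3(BJ)/def2-SVP in the gas phase. On the height of the climb, the blind forecast of 33.0 kcal/mol for the barrier in electronic energy above the reactant at its lowest located minimum at ωB97M-V/def2-TZVP//B3LYP-D3(BJ)/def2-SVP in the gas phase lies 6.3 kcal/mol under the calculated value. The two sides of the equation are separated by a -16.5 kcal/mol reaction energy in electronic energy between the separate, relaxed molecules of the two sides at ωB97M-V/def2-TZVP//B3LYP-D3(BJ)/def2-SVP in the gas phase. The blind forecast of -18.0 kcal/mol for the reaction energy in electronic energy between the separate, relaxed molecules of the two sides at ωB97M-V/def2-TZVP//B3LYP-D3(BJ)/def2-SVP in the gas phase lies 1.5 kcal/mol under the calculated value and counts as a hit.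

The count can also start elsewhere, which gives a barrier of 38.9 kcal/mol in electronic energy above the minimum at the reactant end of the path at ωB97M-V/def2-TZVP//B3LYP-D3(BJ)/def2-SVP in the gas phase.

Then we keep the geometries and change the level: the barrier in electronic energy above the reactant at its lowest located minimum in the gas phase, always with the saddle point and the minima on both sides as optimised at B3LYP-D3(BJ)/def2-SVP, comes to 33.2 kcal/mol at B3LYP-D3(BJ)/def2-SVP, 34.5 kcal/mol at B3LYP/6-31G(d), 40.9 kcal/mol at M06-2X/6-31G(d), 38.1 kcal/mol at ωB97X-D/6-311+G(d,p) and 39.3 kcal/mol at ωB97M-V/def2-TZVP. Against the geometry's own level, in electronic energy in the gas phase, the change from B3LYP-D3(BJ)/def2-SVP to B3LYP/6-31G(d)//B3LYP-D3(BJ)/def2-SVP raises the barrier, counted from the reactant at its lowest located minimum, by 1.3 kcal/mol. Next on the board, in electronic energy in the gas phase, the change from B3LYP-D3(BJ)/def2-SVP to M06-2X/6-31G(d)//B3LYP-D3(BJ)/def2-SVP raises the barrier, counted from the reactant at its lowest located minimum, by 7.6 kcal/mol. Finally, in electronic energy in the gas phase, the change from B3LYP-D3(BJ)/def2-SVP to ωB97X-D/6-311+G(d,p)//B3LYP-D3(BJ)/def2-SVP raises the barrier, counted from the reactant at its lowest located minimum, by 4.8 kcal/mol.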